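What can be read off the drawing before any number is asked for? The reactant `CC(C)O/[CH:1]=[CH:7]\[O:4][CH2:9][CH:5]=[CH2:8]` is an allyl vinyl ether. C1 carries an isopropoxy group and is joined by a double bond to C7. C7 is bonded to the ether oxygen O4, and O4 is bonded to the methylene carbon C9. C9 leads on to C5, and C5 is joined by a double bond to the terminal methylene carbon C8. The allyl part bears hydrogens only. In the product `CC(C)O[C@H:1]([CH2:8][CH:5]=[CH2:9])[CH:7]=[O:4]` the isopropoxy group still sits on C1, which now has four single bonds, and C7 has become the carbon of an aldehyde.

Which bonds must change? C1-C8 forms. O4-C9 breaks. C7-O4 rises to a double bond, C9-C5 rises to a double bond, C1-C7 drops to a single bond, and C5-C8 drops to a single bond. At the transition state the reacting atoms form a ring of six atoms, in the boat shape.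

What would one expect from the structures alone? The forecaster reasoned that the oxygen substituent on C1 should stabilise positive charge on the ether side and so bring the barrier down. It reasoned that the boat shape should cost extra energy against a chair, and it guessed the barrier with both effects in mind. The forecaster expected O4-C9 to change before C1-C8, since the ether fragment should be stabilised by the substituent and the allyl fragment should tolerate being almost free. The forecaster thought that a strong carbonyl group in the product should pull the transition state forward (a mistake if that means later, since a more stable product favours an earlier transition state), and that the stretched carbon-oxygen bond should pull it back, so its guess was central. It expected one transition state and no intermediate, so the path should run in one stage.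

Two conventions have to be fixed before the path can be followed. For the energies, barriers are counted from the minimum at the reactant end of the path; unless something else is named they are given in electronic energy, in the gas phase, at B3LYP-D3(BJ)/def2-SVP. For the bonds, by bond order is meant the Wiberg bond order in the IAO basis.

Where do the two sigma bonds stand at the reactant end of the stretch? In the calculation, at 2% of the stretch of the path in which the bonds change the electronic energy at B3LYP-D3(BJ)/def2-SVP in the gas phase is 12.1 kcal/mol above the minimum at the reactant end of the path, with C1-C8 at 2.84 Å (bond order 0.02), O4-C9 at 1.54 Å (0.84).

Where on this stretch is the top? The transition state comes at 38% of the stretch of the path in which the bonds change. How high is it? The computed path has a barrier of 26.3 kcal/mol in electronic energy above the minimum at the reactant end of the path at B3LYP-D3(BJ)/def2-SVP in the gas phase. A single-point energy on the same geometry yields a barrier of 34.4 kcal/mol in electronic energy above the minimum at the reactant end of the path at ωB97M-V/def2-TZVP//B3LYP-D3(BJ)/def2-SVP in the gas phase. On the height, the blind forecast of 28.0 kcal/mol for the barrier in electronic energy above the minimum at the reactant end of the path at B3LYP-D3(BJ)/def2-SVP in the gas phase came out 1.7 kcal/mol too high, which counts as a hit.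

Do the two sigma bonds change as a pair, or one and then the other? The midpoints of the two changes answer that: O4-C9 reaches half of its change at 28% of the stretch of the path in which the bonds change, and C1-C8 reaches half of its change at 65% of that stretch. The blind forecast that O4-C9 would change before C1-C8 along the path holds: along the path O4-C9 changes before C1-C8.

How is the position of the top to be judged? As to where it lies among the bond changes, the forecast that the transition state would be central holds: judged by how far the bond changes have come, the transition state is central.

What remains to be looked at is the product end, where the same two distances are the ones to check: at 98% of the stretch of the path in which the bonds change the electronic energy at B3LYP-D3(BJ)/def2-SVP in the gas phase is 3.1 kcal/mol above the minimum at the reactant end of the path, with C1-C8 at 1.71 Å (bond order 0.85), O4-C9 at 2.68 Å (0.01).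

Is there any halt between the two ends? Regarding the form of the path, the blind forecast that the path would run in one stage holds: the path has a single stage.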